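`C/[CH:1]=[CH:8]/C.Fc1cc(F)cc([C:7](=[O:6])[O:9][OH:3])c1>>C[C@@H:1]1[C@@H:8](C)[O:3]1.Fc1cc(F)cc([C:7]([OH:6])=[O:9])c1`

`C/[CH:1]=[CH:8]/Br.Fc1cc(F)cc([C:7](=[O:6])[O:9][OH:3])c1>>C[C@H:1]1[C@H:8](Br)[O:3]1.Fc1cc(F)cc([C:7]([OH:6])=[O:9])c1`

One class holds both reactions shown: taken from left to right as drawn, either one is an epoxidation of an alkene by a peracid (the Prilezhaev reaction).

One change separates the two structures: the group on C8 is a methyl group in the methyl member and a bromo group in the bromo member. Left-hand side, both members: two molecules. One is the alkene, with its double bond between C1 and C8. The other is the peracid, an aromatic ring with two fluorines that carries C7, with O6 double-bonded to C7 and the chain O9, O3, H3 running off it. Right-hand side, both members: again two molecules, an epoxide and a carboxylic acid with that same fluorinated ring. The epoxide has a three-membered ring. Its ring atoms are C1, C8 and O3.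

New on the right: C1-O3, C8-O3 and H3-O6. Gone from the left: O3-H3 and O3-O9. C1-C8 drops to a single bond, C7-O6 drops to a single bond, and O9-C7 rises to a double bond. So O3 belongs to the epoxide on the right, and the former H3 is bonded to O6 in the acid.

Position of the changed group: C8 is itself an atom whose bonds change. On the left, the methyl or bromo group is attached directly to the doubly bonded C8. On the right, it is attached directly to ring carbon C8, which now carries O3.

A difference of 1.0 kcal/mol or less is too close to call; above that, the lower reaction energy is the more negative or less positive one; only the level changes; the reaction energies stay electronic and in the gas phase; reactants and products keep the structures optimised at B3LYP-D3(BJ)/def2-SVP, at whichever level their energy is computed; one definition serves both members: right-hand side less left-hand side, taken between the separate, relaxed molecules of the two sides.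

Taken at M06-2X/def2-TZVP, the reaction energy is -56.6 kcal/mol in the methyl member's case and -55.3 kcal/mol in the bromo member's, so that the methyl member lies 1.3 kcal/mol lower.

At ωB97M-V/def2-TZVP, -53.5 kcal/mol is computed as the reaction energy of the methyl member, -52.6 kcal/mol as that of the bromo member; neither is named as the lower, since 0.9 kcal/mol is too close to call.

The bromo member's reaction energy less the methyl member's equals the energy of an exchange on paper, in which the bromo member's reaction runs forwards and the methyl member's backwards.

Putting ωB97M-V/def2-TZVP in place of M06-2X/def2-TZVP shifts the methyl member's reaction energy by +3.1 kcal/mol and the bromo member's by +2.7 kcal/mol; the difference between the two changes by 0.4 kcal/mol, from +1.3 kcal/mol to +0.9 kcal/mol.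

The count for this class covers 570 pairs built from 412 reactions: by size, reaction energies shift by 3.1 kcal/mol in the median and differences change by 0.1 kcal/mol; eight in ten differences change by no more than 0.4 kcal/mol; a lower member can be named at M06-2X/def2-TZVP in 315 pairs: at ωB97M-V/def2-TZVP the same member is lower in 292, the other in none, and the call is too close in 23; this pair is part of that count.

If the pair is a new one of this class, carry the difference at M06-2X/def2-TZVP over unchanged; eight times out of ten the difference at ωB97M-V/def2-TZVP lies within 0.4 kcal/mol of that; the lower member stays the lower in 292 of 315 pairs that can be ranked; the 0.1 kcal/mol of a difference compares with 3.1 kcal/mol for a reaction energy on its own: at least double; what is measured is the change of level, not the error of either level.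

In this pair the difference changes by 0.4 kcal/mol, within the rule's 0.4 kcal/mol; the ranking that can be given at M06-2X/def2-TZVP, with the methyl member lower, is too close to call at ωB97M-V/def2-TZVP.

How often such an estimate holds was counted on some computed cases of the class; for further cases it may hold less often.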